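Let us put the two partners on the board and read what sits on the reacting atoms. The small partner is `[CH:4]#[N+:1][NH-:5]`: three heavy atoms in a row, with C4 at one end bearing a single hydrogen, N5 at the other end also bearing a single hydrogen, and N1 in the middle bearing none. As drawn, N1 carries the formal positive charge, N5 carries the formal negative charge, and C4-N1 is a triple bond.

The other partner is `C[C:9]#[C:7]c1ccc(Cl)cc1`. Its triple bond C9-C7 has a different group at each end: C9 carries a methyl group and C7 carries a para-chlorophenyl ring. The ends of the small partner carry only hydrogens, while the ends of the triple bond are plainly unlike each other.

Each end of the small partner has to find a carbon of the triple bond, and we can pair them in two ways. On path 1, C4 meets C9 and N5 meets C7: `[CH:4]#[N+:1][NH-:5].C[C:9]#[C:7]c1ccc(Cl)cc1>>C[c:9]1[cH:4][n:1][nH:5][c:7]1-c1ccc(Cl)cc1`. Here C4-C9 and N5-C7 form, and the product `C[c:9]1[cH:4][n:1][nH:5][c:7]1-c1ccc(Cl)cc1` has its methyl group on the carbon joined to C4 and its aryl ring on the carbon joined to N5. On path 2, the pairing crosses over: `[CH:4]#[N+:1][NH-:5].C[C:9]#[C:7]c1ccc(Cl)cc1>>C[c:9]1[nH:5][n:1][cH:4][c:7]1-c1ccc(Cl)cc1`. Now C4-C7 and N5-C9 form, and the product `C[c:9]1[nH:5][n:1][cH:4][c:7]1-c1ccc(Cl)cc1` has its aryl ring on the carbon joined to C4 and its methyl group on the carbon joined to N5. Each product is a five-membered ring with N1 and N5 side by side. The atoms are the same on both sides of the fork, and only the pairing differs.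

Which pairing should the structures favour? The forecaster reasoned that C4 would lead in bond formation and that N5 would close the ring later. The forecaster expected that C9 would be the more natural partner for C4. With C4 on C9, residual character on C7 should spread into the aryl ring. On path 2 the residual character would sit on C9 next to the methyl group, which would give only weak stabilization. The forecaster judged that path 1 would have the lower barrier.

The setting, unless another is named: electronic energy, ωB97M-V/def2-TZVP//B3LYP-D3(BJ)/def2-SVP, the gas phase, with a barrier measured from the separated molecules. For the two barriers, the blind forecast that path 1 would have the lower barrier does not hold: the barrier in electronic energy above the separated molecules at ωB97M-V/def2-TZVP//B3LYP-D3(BJ)/def2-SVP in the gas phase on path 1, 11.2 kcal/mol, and that on path 2, 11.1 kcal/mol, are about the same.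

Now we walk each path up to its saddle point. On both paths the reacting atoms form a ring of five atoms at the transition state. What we want from each one are the two distances and how far each new bond has come. Bond orders are Wiberg bond orders in the IAO basis, at B3LYP-D3(BJ)/def2-SVP.

Path 1 shows lengths of 2.30 Å for C4-C9 and 2.47 Å for N5-C7 at the transition state of path 1. On this path, C4-C9 has covered 18% of the way to its product bond order, and N5-C7 has covered 14% of the way to its product bond order. At the transition state of path 1, C4-C9 and N5-C7 are about equally far along.

Turning to path 2, the saddle point has lengths of 2.31 Å for C4-C7 and 2.42 Å for N5-C9 at the transition state of path 2. Here, C4-C7 has covered 18% of the way to its product bond order, and N5-C9 has covered 15% of the way to its product bond order. At the transition state of path 2, C4-C7 and N5-C9 are about equally far along.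

Now we write the gap between the two barriers on the board. The barrier in electronic energy above the separated molecules at ωB97M-V/def2-TZVP//B3LYP-D3(BJ)/def2-SVP in the gas phase of path 2 and that of path 1 lie 0.1 kcal/mol apart, which counts as about the same. Path 2 and path 1 lie too close to name a winner.

Where do the two saddle points sit along their paths? The transition state is early in both paths.

On the product side, the reaction energy in electronic energy between the separate, relaxed molecules of the two sides at ωB97M-V/def2-TZVP//B3LYP-D3(BJ)/def2-SVP in the gas phase on path 1, -107.6 kcal/mol, is higher than that on path 2, -108.9 kcal/mol.

Finally, the barrier in electronic energy above the separated molecules at B3LYP-D3(BJ)/def2-SVP in the gas phase on path 1, 8.0 kcal/mol, and that on path 2, 8.5 kcal/mol, are about the same.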